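Take nothing on trust, and start at the reactant end of the path, with the structures as drawn: `O=[N+]([O-])c1cccc([N:7]=[N+:8]=[N-:6])c1.C[Se][CH:1]=[CH2:4]>>C[Se][C@@H:1]1[N:7](c2cccc([N+](=O)[O-])c2)[N:8]=[N:6][CH2:4]1`. The step drawn here, read from left to right, is a 1,3-dipolar cycloaddition of an azide to an alkene.

One molecule on the left is the azide, a chain of three nitrogens in the order N7, N8, N6. N7 is the nitrogen bonded to the benzene ring, and that ring carries a nitro group meta to the azide chain. N8 bears the formal positive charge, and N6, at the open end of the chain, bears the formal negative charge. The other molecule is the alkene, with C1 and C4 joined by a double bond. C1 carries the selenium atom with its methyl group, and C4 is the methylene end.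

The right side of the drawing asks for two new bonds: N7-C1 forms and N6-C4 forms. C1-C4 drops to a single bond, and N7-N8 drops to a single bond. A ring of five atoms closes, made of N7, N8, N6, C4 and C1, with the aryl group on N7 and the selenium atom on C1.

A drawing holds neither distances nor energies, so the calculation has to supply them. Two conventions come next. Here the level is B3LYP-D3(BJ)/def2-SVP in the gas phase, energies are told in electronic energy and a barrier is measured from the complex of the two partners, save where something else is named. Further, by bond order is meant the Wiberg bond order in the IAO basis.

How far apart do N7 and C1 stand on the way, and how far N6 and C4? 26% into the stretch of the path in which the bonds change, the electronic energy at B3LYP-D3(BJ)/def2-SVP in the gas phase stands at 18.3 kcal/mol above the complex of the two partners; N7-C1 is 2.40 Å long (bond order 0.15), N6-C4 is 2.21 Å long (0.25).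

Where, then, does the transition state lie? The transition state comes at 39% of the stretch of the path in which the bonds change.

How high is that transition state? The calculation gives a barrier of 20.0 kcal/mol in electronic energy above the complex of the two partners at B3LYP-D3(BJ)/def2-SVP in the gas phase. Beside it stands a barrier of 24.8 kcal/mol in electronic energy above the complex of the two partners at ωB97M-V/def2-TZVP//B3LYP-D3(BJ)/def2-SVP in the gas phase.

Do N6-C4 and N7-C1 change together, or one after the other? Along the path N7-C1 lags behind N6-C4.

By what point of the stretch has each of the two made half of its change? N6-C4 has made half of its change by 44% of the stretch of the path in which the bonds change, and N7-C1 has made half of its change by 63% of that stretch.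

And once the energy has passed the transition state, what do N7-C1 and N6-C4 show? 74% into the stretch of the path in which the bonds change, the electronic energy at B3LYP-D3(BJ)/def2-SVP in the gas phase stands at 5.2 kcal/mol above the complex of the two partners; N7-C1 is 1.94 Å long (bond order 0.62), N6-C4 is 1.58 Å long (0.90).

At 74% of that stretch the path is not yet at its end: the energy there lies 27.4 kcal/mol above the minimum at the product end of the path. The calculation finds a reaction energy that comes to -22.2 kcal/mol in electronic energy between the minima at the two ends of the path at B3LYP-D3(BJ)/def2-SVP in the gas phase.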